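`O=C1C[NH:7][CH2:6][NH:8][C:2]1=O`

I start with the ring in which the bonds change. At the saddle point the reacting atoms C2, N7, C6 and N8 form a ring of four atoms. Now I trace them in the drawn reactant, `O=C1C[NH:7][CH2:6][NH:8][C:2]1=O`. N7 is bonded to C6. C6 is bonded to N8. N8 is bonded to the carbonyl carbon C2. N7 and C2 share no bond yet.

I go through the changes one by one. N7-C2 forms. N8-C2 breaks. C6-N7 breaks. C6-N8 rises to a double bond. That frees a fragment made of C6 and N8, which leaves as `[NH:8]=[CH2:6]`. What stays is `O=C1C[NH:7][C:2]1=O`. I check the sizes as drawn. The starting molecule is a ring of six atoms. It gives up two of them, so a ring of four atoms remains, still carrying both carbonyl groups. One molecule becomes two. I commit to that reading.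

The saddle point and the minima on both sides were optimised at B3LYP-D3(BJ)/def2-SVP in the gas phase. Every other level is a single point on those geometries. My questions are these. How high is the barrier? How does the number move when the level changes? What does the dispersion term do to it?

I need a convention before any energy: unless something else is named, an energy here is an electronic energy at B3LYP-D3(BJ)/def2-SVP in the gas phase, and a barrier is counted from the minimum at the reactant end of the path.

I take the shifts before the barriers. I begin with the dispersion term, staying with the same basis set: at B3LYP-D3(BJ)/def2-SVP, in electronic energy, the D3(BJ) dispersion term moves the barrier, counted from the minimum at the reactant end of the path, by 0.8 kcal/mol, which counts as about the same. I note it and move on.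

Next I change the level itself. The calculation finds that, in electronic energy in the gas phase, the change from B3LYP-D3(BJ)/def2-SVP to M06-2X/def2-TZVP//B3LYP-D3(BJ)/def2-SVP raises the barrier, counted from the minimum at the reactant end of the path, by 2.6 kcal/mol. That one is settled.

One level remains to be asked about. Here, in electronic energy in the gas phase, the change from B3LYP-D3(BJ)/def2-SVP to ωB97M-V/def2-TZVP//B3LYP-D3(BJ)/def2-SVP moves the barrier, counted from the minimum at the reactant end of the path, by 0.2 kcal/mol, which counts as about the same.

Now the barriers themselves, in the same order of levels. I want them side by side for this one saddle point, each tied to its own level name. In the computed numbers, with the saddle point and the minima on both sides kept as optimised at B3LYP-D3(BJ)/def2-SVP, the barrier in electronic energy above the minimum at the reactant end of the path in the gas phase comes to 75.8 kcal/mol at B3LYP-D3(BJ)/def2-SVP, 76.6 kcal/mol at B3LYP/def2-SVP, 78.4 kcal/mol at M06-2X/def2-TZVP and 76.0 kcal/mol at ωB97M-V/def2-TZVP.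

The reaction energy is a separate question. How do the two products together compare with the starting ring? At the geometry's own level I find a reaction energy in electronic energy between the minima at the two ends of the path at B3LYP-D3(BJ)/def2-SVP in the gas phase that comes to 30.4 kcal/mol. Leaving the dispersion term out yields a reaction energy in electronic energy between the minima at the two ends of the path at B3LYP/def2-SVP//B3LYP-D3(BJ)/def2-SVP in the gas phase that comes to 29.2 kcal/mol. The next level in my order has a reaction energy in electronic energy between the minima at the two ends of the path at M06-2X/def2-TZVP//B3LYP-D3(BJ)/def2-SVP in the gas phase that comes to 31.0 kcal/mol. The final single points close the list with a reaction energy in electronic energy between the minima at the two ends of the path at ωB97M-V/def2-TZVP//B3LYP-D3(BJ)/def2-SVP in the gas phase that comes to 29.2 kcal/mol.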